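Student: A paper quotes one barrier for this rearrangement; how does that number depend on the level at which it is evaluated?

Tutor: Let us start from the structures and come to the levels afterwards. The reactant is `C=[C:1](C[CH:2]=[C:5](N)N)[NH:8]N`. C1 is an alkene carbon that carries a terminal methylene group by a double bond, a hydrazine unit through N8, and a methylene bridge that links it to C2. C2 bears one hydrogen and is drawn with a double bond to C5, and C5 carries two amino groups. N8 has one hydrogen and a further amino nitrogen attached to it.

Now the product, `C=[C:1]1C[CH:2]1[C:5](N)(N)[NH:8]N`. C1 is joined to C2 here, and the methylene bridge already links these two atoms, so a three-membered carbon ring has closed, with the methylene group still attached to it by its double bond. The hydrazine unit has left C1 and now sits on C5, beside the two amino groups. In terms of bonds: C1-C2 forms, N8-C5 forms, N8-C1 breaks, and C5-C2 drops to a single bond. At the saddle point the reacting atoms C1, C2, C5 and N8 form a ring of four atoms.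

The saddle point and the minima on both sides of it were optimised at B3LYP-D3(BJ)/def2-SVP, and each of the other levels is a single point on those structures. Two questions are open. How high is the climb to a saddle point where a nitrogen changes its carbon while a small ring closes? And by how much does the answer differ from one level to the next?

A convention comes before any energy: unless something else is named, an energy here is an electronic energy at B3LYP-D3(BJ)/def2-SVP in the gas phase, and a barrier is counted from the minimum at the reactant end of the path. For this step the calculation finds a barrier in electronic energy above the minimum at the reactant end of the path at B3LYP-D3(BJ)/def2-SVP in the gas phase that comes to 79.9 kcal/mol. Taking the other levels in turn, the same structures yield a barrier in electronic energy above the minimum at the reactant end of the path at B3LYP/def2-SVP//B3LYP-D3(BJ)/def2-SVP in the gas phase that comes to 81.6 kcal/mol. The next level in the series returns a barrier in electronic energy above the minimum at the reactant end of the path at M06-2X/def2-TZVP//B3LYP-D3(BJ)/def2-SVP in the gas phase that comes to 77.5 kcal/mol. The remaining one has a barrier in electronic energy above the minimum at the reactant end of the path at ωB97M-V/def2-TZVP//B3LYP-D3(BJ)/def2-SVP in the gas phase that comes to 76.6 kcal/mol.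

The reaction energies answer a separate question, namely where the product lies. At the geometry's own level the computed value is a reaction energy in electronic energy between the minima at the two ends of the path at B3LYP-D3(BJ)/def2-SVP in the gas phase that comes to 30.0 kcal/mol. The single points supply a reaction energy in electronic energy between the minima at the two ends of the path at B3LYP/def2-SVP//B3LYP-D3(BJ)/def2-SVP in the gas phase that comes to 31.1 kcal/mol. Then comes a reaction energy in electronic energy between the minima at the two ends of the path at M06-2X/def2-TZVP//B3LYP-D3(BJ)/def2-SVP in the gas phase that comes to 25.5 kcal/mol, and after it a reaction energy in electronic energy between the minima at the two ends of the path at ωB97M-V/def2-TZVP//B3LYP-D3(BJ)/def2-SVP in the gas phase that comes to 26.3 kcal/mol.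

Now your question proper, the shifts against the geometry's own level, in the same order. In electronic energy in the gas phase, the change from B3LYP-D3(BJ)/def2-SVP to B3LYP/def2-SVP//B3LYP-D3(BJ)/def2-SVP raises the barrier, counted from the minimum at the reactant end of the path, by 1.7 kcal/mol. In electronic energy in the gas phase, the change from B3LYP-D3(BJ)/def2-SVP to M06-2X/def2-TZVP//B3LYP-D3(BJ)/def2-SVP lowers the barrier, counted from the minimum at the reactant end of the path, by 2.4 kcal/mol. In electronic energy in the gas phase, the change from B3LYP-D3(BJ)/def2-SVP to ωB97M-V/def2-TZVP//B3LYP-D3(BJ)/def2-SVP lowers the barrier, counted from the minimum at the reactant end of the path, by 3.3 kcal/mol.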